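Two bonds have to be made in `COC[C:2](COC)=[S+:4][O-:7].FC(F)(F)[C:8]#[CH:9]>>COC[C:2]1(COC)[S:4][O:7][C:8](C(F)(F)F)=[CH:9]1`: C2-C9 and O7-C8. Nothing has to be broken outright. C2-S4 drops to a single bond, and C9-C8 goes from a triple bond to a double bond.

As drawn, from left to right, this step is a 1,3-dipolar cycloaddition of a sulfine (a thiocarbonyl oxide) to an alkyne.

Take the partners one at a time. The sulfine is `COC[C:2](COC)=[S+:4][O-:7]`. Its C2 carries two methoxymethyl groups and is double-bonded to S4. S4 carries the formal plus charge and O7 the formal minus charge. The two ends of this three-atom unit are C2 and O7. Each methoxymethyl group reaches C2 through its methylene carbon and ends in a methyl group on oxygen. C2 bears no hydrogen on either side of the arrow.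

The alkyne is `[CH:9]#[C:8]C(F)(F)F`. C8 carries the trifluoromethyl group, and C9 carries the one hydrogen. Both stay where they are on the other side of the arrow.

The product is `COC[C:2]1(COC)[CH:9]=[C:8](C(F)(F)F)[O:7][S:4]1`. Its ring has five atoms: C2, S4, O7, C8 and C9. S4 stays bonded to both C2 and O7 as drawn, and the formal charges are gone. The trifluoromethyl group now sits on the ring carbon bonded to oxygen, and C2 still holds both methoxymethyl groups.

The drawing tells me which atoms end up joined. It tells me nothing about the cost. Three things are open. How high is the climb from the complex of the two partners to the transition state? Where on the path does that transition state lie? And do C2-C9 and O7-C8 change together, or one after the other?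

Before any number, a word on what the numbers mean: unless something else is named, an energy here is an electronic energy at B3LYP-D3(BJ)/def2-SVP in the gas phase, and a barrier is counted from the complex of the two partners. As for the bonds, by bond order is meant the Wiberg bond order in the IAO basis.

The two distances I want to watch are C2 to C9 and O7 to C8. At 3% of the stretch of the path in which the bonds change the electronic energy at B3LYP-D3(BJ)/def2-SVP in the gas phase is 7.0 kcal/mol above the complex of the two partners, with C2-C9 at 2.64 Å (bond order 0.06), O7-C8 at 2.52 Å (0.07).

Now the top of the climb. The calculation puts the step at a barrier of 13.4 kcal/mol in electronic energy above the complex of the two partners at B3LYP-D3(BJ)/def2-SVP in the gas phase. Beside it stands a barrier of 20.6 kcal/mol in electronic energy above the complex of the two partners at ωB97M-V/def2-TZVP//B3LYP-D3(BJ)/def2-SVP in the gas phase.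

As for its place, the transition state lies at 38% of the stretch of the path in which the bonds change. Judged by how far the bond changes have come, the transition state is early.

What shape does the path have overall? The path runs in one stage.

And the two new bonds, do they change together or one after the other? C2-C9 is half changed at 50% of the stretch of the path in which the bonds change, and O7-C8 is half changed at 57% of that stretch.

Next in line are the same two distances and their bond orders. At 50% of the stretch of the path in which the bonds change the electronic energy at B3LYP-D3(BJ)/def2-SVP in the gas phase is 11.2 kcal/mol above the complex of the two partners, with C2-C9 at 2.10 Å (bond order 0.50), O7-C8 at 2.02 Å (0.44).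

The point at 50% of that stretch is not the path's end: its energy stands 72.9 kcal/mol above the minimum at the product end of the path. The whole step has a reaction energy in electronic energy between the minima at the two ends of the path at B3LYP-D3(BJ)/def2-SVP in the gas phase that comes to -61.7 kcal/mol. Oxidised sulfur needs a larger basis than def2-SVP. This step's reaction energy is better taken from ωB97M-V/def2-TZVP, which on the same geometries gives -53.0 kcal/mol.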